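At the reactant end of the path, before any bond has started to change, the step is still one molecule, and the reaction as drawn is `C[C@@H:3]1[C:1](c2cccc([N+](=O)[O-])c2)=[CH:4][CH2:8][S:5]1(=O)=O>>C/[CH:3]=[C:1](\c1cccc([N+](=O)[O-])c1)[CH:4]=[CH2:8].O=[S:5]=O`. The step drawn here, read from left to right, is a cheletropic loss of sulfur dioxide from a 3-sulfolene to a diene. The reactant `C[C@@H]1C(c2cccc([N+](=O)[O-])c2)=CCS1(=O)=O` is a ring of five atoms, four carbons and one sulfur. The labelled form `C[C@@H:3]1[C:1](c2cccc([N+](=O)[O-])c2)=[CH:4][CH2:8][S:5]1(=O)=O` gives the order of the ring: S5 is bonded to C3 and to C8, C3 is bonded to C1, C1 is joined to C4 by the one double bond of the ring, and C4 is bonded to C8. S5 also carries two oxygens, each doubly bonded, and both of them stay on sulfur through the step, leaving with it as sulfur dioxide, `O=S=O`.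

The four ring carbons differ in what they bear. C3 stands next to sulfur and carries a methyl group and one hydrogen, and it is a stereocentre as drawn. C1 carries no hydrogen; its substituent is a phenyl ring with a nitro group at the meta position, so this aryl group sits on the carbon next to C3. C4 carries one hydrogen. C8, the second carbon on sulfur, is a methylene group with no substituent. The two carbons attached to sulfur are therefore unlike: one bears a methyl group, the other bears only hydrogens.

Two bonds break in this step, C3-S5 and C8-S5, and both of them are bonds to the same sulfur atom. The other changes are changes of order along the chain of four carbons that remains, C3, C1, C4 and C8. C3-C1 rises to a double bond. C4-C8 rises to a double bond. C1-C4 drops to a single bond. The organic product is the open-chain diene `C=C/C(=C/C)c1cccc([N+](=O)[O-])c1`, in labelled form `C/[CH:3]=[C:1](\c1cccc([N+](=O)[O-])c1)[CH:4]=[CH2:8]`. In it C8 is a terminal methylene group, and C3 is a doubly bonded carbon that carries the methyl group and one hydrogen, so the stereocentre of the reactant is gone. The aryl group remains on C1, at an inner position of the diene, and its nitro group takes no part in the bond changes.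

At B3LYP-D3(BJ)/def2-SVP in the gas phase: electronic energies, counted from the minimum at the reactant end of the path; a bond's progress is the share made of its change in Wiberg bond order between the path's two ends. The barrier comes to 19.3 kcal/mol, the reaction energy to +1.3 kcal/mol. The saddle point in numbers: C3-S5 2.21 Å (bond order 0.40) and C8-S5 2.38 Å (bond order 0.31). There the two breaking bonds have come 53% of their way on the mean; in its class, 408 steps computed alike, the median is 54% and eight of ten lie between 50% and 58%: this step lies inside that span. Of these steps the half with a reaction energy of +1.1 kcal/mol or under has its saddle points at a median of 54%, the other half at 55%: within a point of each other: in this class the two halves do not part; this step is of the half with the higher reaction energies. Three classes, computed alike and ordered by their median reaction energies, each with that median and, behind it, the median of how far the bonds have come at its saddle points: 67 steps of the kind an allylboration of an aldehyde: -36.4 kcal/mol, 38%; 434 steps of the kind a 1,3-dipolar cycloaddition of an azide to an alkene: -21.0 kcal/mol, 35%; this step's own class, 408 steps: +1.1 kcal/mol, 54%. On a next step of this step's class allow for 4 points to either side of the class's median: eight of ten or more of its steps lie within that. On the same geometries the more reliable ωB97M-V/def2-TZVP gives this step a barrier of 32.3 kcal/mol and a reaction energy of +14.1 kcal/mol. At ωB97M-V/def2-TZVP the median reaction energy for this step's class would be about +14 kcal/mol in place of +1.1 kcal/mol.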